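In `c1ccc([N+:4](=[CH2:9])[O-:1])cc1` the nitrogen N4 carries a phenyl group, the oxygen O1 and the unsubstituted methylene carbon C9. In `C[C:7]#[C:3]C(F)(F)F` each carbon of the triple bond bears one group: a methyl group on C7 and a trifluoromethyl group on C3. The whole reaction, as drawn, is `c1ccc([N+:4](=[CH2:9])[O-:1])cc1.C[C:7]#[C:3]C(F)(F)F>>C[C:7]1=[C:3](C(F)(F)F)[O:1][N:4](c2ccccc2)[CH2:9]1`. The step drawn here, read from left to right, is a 1,3-dipolar cycloaddition of a nitrone to an alkyne. The new bonds are C9-C7 and O1-C3. The methyl-bearing carbon is thus joined to the methylene carbon, and the carbon with the trifluoromethyl group is joined to oxygen. The product holds a ring of five atoms, with the phenyl group still on nitrogen, a single bond in place of the N4-C9 double bond and a double bond between the two former alkyne carbons.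

From these structures the forecaster reasoned that the trifluoromethyl group would strongly lower the pi orbitals of the alkyne. It reasoned that the filled pi system of the nitrone would donate into the empty alkyne orbital. The forecaster judged that this electron-poor alkyne should lower the barrier noticeably. For the energy of the whole step, the forecaster reasoned that trading a triple bond and a nitrone for two new sigma bonds and a ring double bond would be strongly exothermic.

One saddle point can carry several correct barriers, and each of them depends on how the count is made. Here the level is ωB97M-V/def2-TZVP//B3LYP-D3(BJ)/def2-SVP in the gas phase, energies are told in electronic energy and a barrier is measured from the separated molecules, save where something else is named. The calculation gives the step a barrier of 8.8 kcal/mol in electronic energy above the separated molecules at ωB97M-V/def2-TZVP//B3LYP-D3(BJ)/def2-SVP in the gas phase. The blind forecast of 15.0 kcal/mol for the barrier in electronic energy above the separated molecules at ωB97M-V/def2-TZVP//B3LYP-D3(BJ)/def2-SVP in the gas phase proved 6.2 kcal/mol too high.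

The other kinds of energy belong to this same saddle point. Zero-point energy comes in next, with a barrier of 10.0 kcal/mol in electronic energy with zero-point energy above the separated molecules at ωB97M-V/def2-TZVP//B3LYP-D3(BJ)/def2-SVP in the gas phase. Enthalpy follows, with a barrier of 9.6 kcal/mol in enthalpy above the separated molecules at ωB97M-V/def2-TZVP//B3LYP-D3(BJ)/def2-SVP in the gas phase. The free energy of activation is the difference in Gibbs free energy between the transition state and its starting point, and it is the quantity that enters a rate expression. The harmonic treatment yields a barrier of 22.5 kcal/mol in free energy (harmonic, 1 atm) above the separated molecules at ωB97M-V/def2-TZVP//B3LYP-D3(BJ)/def2-SVP in the gas phase. The treatment of the low modes brings a second free energy, a barrier of 23.5 kcal/mol in free energy (low modes after Grimme, 1 atm) above the separated molecules at ωB97M-V/def2-TZVP//B3LYP-D3(BJ)/def2-SVP in the gas phase. The standard state is the remaining choice. With it changed, the calculation arrives at a barrier of 21.6 kcal/mol in free energy (low modes after Grimme, 1 M) above the separated molecules at ωB97M-V/def2-TZVP//B3LYP-D3(BJ)/def2-SVP in the gas phase and a barrier of 20.7 kcal/mol in free energy (harmonic, 1 M) above the separated molecules at ωB97M-V/def2-TZVP//B3LYP-D3(BJ)/def2-SVP in the gas phase.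

The count may also begin elsewhere. The two molecules form a complex at the reactant end of the path, and this minimum is a zero of its own. From it the climb comes out as a barrier of 13.4 kcal/mol in electronic energy above the complex of the two partners at ωB97M-V/def2-TZVP//B3LYP-D3(BJ)/def2-SVP in the gas phase. The same zero gives a barrier of 15.5 kcal/mol in free energy (low modes after Grimme, 1 atm) above the complex of the two partners at ωB97M-V/def2-TZVP//B3LYP-D3(BJ)/def2-SVP in the gas phase.

The step leads on to `C[C:7]1=[C:3](C(F)(F)F)[O:1][N:4](c2ccccc2)[CH2:9]1`. The path shows a reaction energy that comes to -48.9 kcal/mol in electronic energy between the minima at the two ends of the path at ωB97M-V/def2-TZVP//B3LYP-D3(BJ)/def2-SVP in the gas phase. The same path shows a reaction energy that comes to -46.9 kcal/mol in electronic energy between the minima at the two ends of the path at B3LYP-D3(BJ)/def2-SVP in the gas phase. The two sides show a reaction energy that comes to -53.5 kcal/mol in electronic energy between the separate, relaxed molecules of the two sides at ωB97M-V/def2-TZVP//B3LYP-D3(BJ)/def2-SVP in the gas phase. The blind forecast of -40.0 kcal/mol for the reaction energy in electronic energy between the separate, relaxed molecules of the two sides at ωB97M-V/def2-TZVP//B3LYP-D3(BJ)/def2-SVP in the gas phase proved 13.5 kcal/mol too high.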